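Which groups sit on or next to the reacting atoms in `COC(OC)/[C:4](=[CH:8]/[N-:3][N+:6]#[C:1]C)[CH3:2]>>COC(OC)[C:4](/[CH:8]=[N:3]\[N:6]=[CH:1]\C)=[CH2:2]`? A methyl group stands on C1, the carbon at one end of the triple bond to N6. H2 belongs to a second methyl group, whose carbon is C2. That second methyl group and a dimethoxymethyl group both stand on C4.

As drawn, from left to right, this step is a [1,6] shift of hydrogen from a methyl group, cis to the dipole on the far carbon of the vinyl group, to the nitrile carbon of an N-vinyl nitrile imine, giving an azine. This shift is one of two rival steps of this nitrile imine, and this calculation does not show it to beat the other, ring closure to a 4H-pyrazole.

What is each molecule as drawn? The reactant is neutral overall and carries two formal charges, plus on N6 and minus on N3, with N3 bonded to the vinyl carbon C8. The product, the azine, carries no formal charge, and its chain C8, N3, N6, C1 has a double bond at each end.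

Which bonds to hydrogen are new, and which are gone? H2-C1 forms and H2-C2 breaks. The two carbons that exchange H2 are the ends of a chain of six atoms: C2, C4, C8, N3, N6, C1.

How are the bonds along that chain redrawn? C2-C4 rises to a double bond, and C2 becomes a methylene end. C4-C8 drops to a single bond. C8-N3 rises to a double bond. N6-C1 is drawn as a triple bond in the reactant and as a double bond in the product.

Everything here is at B3LYP-D3(BJ)/def2-SVP in the gas phase, the geometries and harmonic frequencies too; throughout this class one molecule becomes another; both reaction energies are differences between the reactant and the product, each at its lowest located minimum, product side less reactant side. A correction of +1.0 kcal/mol leads from this step's reaction energy of -19.6 kcal/mol in electronic energy to -18.6 kcal/mol with zero-point energy.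

Every vibration keeps some energy even at absolute zero, its zero-point energy, and the correction is the change of that energy; no molecule is gained or lost here, so the correction reflects stiffer or softer vibrations, not more or fewer of them. Over all 17,607 computed steps in which one molecule becomes another, whatever their class, none larger than 26 non-hydrogen atoms, the median of the corrections is 0.0 kcal/mol and four in five fall between -0.9 kcal/mol and +1.9 kcal/mol; so the rule by the count of molecules reads, for a step of no known class: its electronic reaction energy unchanged, with 1.9 kcal/mol as the margin.

In this class by itself 99 steps are counted: a median correction of +0.7 kcal/mol, with four in five from +0.3 kcal/mol to +1.0 kcal/mol; this step lies at the upper end of that range. The class's rule gives a further step's reaction energy with zero-point energy as its electronic reaction energy plus 0.7 kcal/mol, and its margin is 0.4 kcal/mol, that range's farthest reach from its median, which covers at least four in five of the counted steps; neither margin says how accurate a reaction energy is at this level: each measures the spread of the correction; the class's margin, 0.4 kcal/mol, is more than half of its median correction's 0.7 kcal/mol: the class's rule tells the sign of the correction rather than its size.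

Worked on this step, the rule by the count of molecules keeps -19.6 kcal/mol; the calculation has -18.6 kcal/mol; the two lie 1.0 kcal/mol apart, inside the count's margin of 1.9 kcal/mol. With the class's median instead, -19.6 kcal/mol plus 0.7 kcal/mol makes -18.9 kcal/mol, 0.3 kcal/mol away from the computed -18.6 kcal/mol, inside the class's margin of 0.4 kcal/mol; the nearer estimate is the class's.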